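The diene `[CH2:2]=[CH:9]/[CH:1]=[CH:5]/C` carries a methyl group on C5, while its other terminus, C2, is an unsubstituted methylene end. In the partner `O=C/[CH:4]=[CH:7]/C(F)(F)F` the reacting double bond C7-C4 stands between two groups: the aldehyde group on C4 and the trifluoromethyl group on C7. The product `C[C@@H:5]1[CH:1]=[CH:9][CH2:2][C@@H:7](C(F)(F)F)[C@@H:4]1C=O` is a cyclohexene. Two new bonds are drawn in it, C2-C7 forms and C5-C4 forms, so the methyl-bearing carbon ends up next to the carbon that holds the aldehyde group. C2-C9, C1-C5 and C7-C4 each drop to a single bond, and C9-C1 rises to a double bond. In the optimised saddle point the reacting atoms form a ring of six atoms, with the diene s-cis and the approach endo.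

How high is the barrier of this one saddle point? Which kind of energy is meant, and from which starting point is the count taken? A convention comes first: energies are given in electronic energy at ωB97M-V/def2-TZVP//B3LYP-D3(BJ)/def2-SVP in the gas phase, unless something else is named, and a barrier is counted from the separated molecules.

Under that convention the calculation finds a barrier in electronic energy above the separated molecules at ωB97M-V/def2-TZVP//B3LYP-D3(BJ)/def2-SVP in the gas phase that comes to 12.5 kcal/mol. The next kind of energy includes the vibrational ground state, and there the same saddle point has a barrier in electronic energy with zero-point energy above the separated molecules at ωB97M-V/def2-TZVP//B3LYP-D3(BJ)/def2-SVP in the gas phase that comes to 14.6 kcal/mol. With thermal terms the result is a barrier in enthalpy above the separated molecules at ωB97M-V/def2-TZVP//B3LYP-D3(BJ)/def2-SVP in the gas phase that comes to 13.6 kcal/mol. The free energy is the next quantity to ask about, and the computed value is a barrier in free energy (harmonic, 1 atm) above the separated molecules at ωB97M-V/def2-TZVP//B3LYP-D3(BJ)/def2-SVP in the gas phase that comes to 28.5 kcal/mol. A different handling of the softest vibrations leads to a barrier in free energy (low modes after Grimme, 1 atm) above the separated molecules at ωB97M-V/def2-TZVP//B3LYP-D3(BJ)/def2-SVP in the gas phase that comes to 29.0 kcal/mol.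

The standard state of a free energy for dissolved species is the reference concentration at which each species is counted, in place of the reference pressure used for a gas. Referred to that concentration, the step shows a barrier in free energy (harmonic, 1 M) above the separated molecules at ωB97M-V/def2-TZVP//B3LYP-D3(BJ)/def2-SVP in the gas phase that comes to 26.6 kcal/mol, and with the alternative handling of soft vibrations it shows a barrier in free energy (low modes after Grimme, 1 M) above the separated molecules at ωB97M-V/def2-TZVP//B3LYP-D3(BJ)/def2-SVP in the gas phase that comes to 27.1 kcal/mol.

The second question concerns the zero. The two partners form a complex, which is a starting point of its own. Taken from it, the step has a barrier in electronic energy above the complex of the two partners at ωB97M-V/def2-TZVP//B3LYP-D3(BJ)/def2-SVP in the gas phase that comes to 13.6 kcal/mol. The corresponding free energy is a barrier in free energy (harmonic, 1 atm) above the complex of the two partners at ωB97M-V/def2-TZVP//B3LYP-D3(BJ)/def2-SVP in the gas phase that comes to 17.9 kcal/mol. How far apart do the two zeros lie at the level of the geometry optimisation? There, counted from the complex of the two partners the barrier in electronic energy at B3LYP-D3(BJ)/def2-SVP in the gas phase is 4.1 kcal/mol higher than counted from the separated molecules. One caution: in a basis of this size each partner borrows the other's basis functions once the two are close, which lowers the complex and the transition state by a few kcal/mol against the separated molecules (basis-set superposition).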